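When these two molecules join, which of the two new bonds moves first? Start with the reaction as drawn: `O=C1CC[N+:2](=[CH2:1])[N-:8]1.C/[N:3]=[CH:4]/CC(F)F>>C[N:3]1[N:8]2C(=O)CC[N:2]2[CH2:1][C@H:4]1CC(F)F`. As drawn, from left to right, this step is a 1,3-dipolar cycloaddition of an azomethine imine to an imine. This way round is one of two ways in which these two partners could add; calculation alone does not settle which way such partners take in an experiment. To keep the names straight, partner A is `[CH2:1]=[N+:2]1CCC(=O)[N-:8]1`, which bears C1, N2 and N8, and partner B is `C/[N:3]=[CH:4]/CC(F)F`, which bears N3 and C4.

Now read the structures with me. In partner A, the methylene end C1 is double-bonded to the positive N2. N2 sits in a five-membered ring beside the negative N8, and N8 is bonded to the carbonyl carbon. In partner B, N3 and C4 share a double bond; N3 carries a methyl group, and C4 carries a side chain ending in two fluorines. What has to change? Two bonds form: C1-C4 and N8-N3. C1-N2 and C4-N3 each drop to a single bond. The product, `C[N:3]1[C@H:4](CC(F)F)[CH2:1][N:2]2CCC(=O)[N:8]21`, has two five-membered rings. So what is open? Do C1-C4 and N8-N3 begin together, or does one start alone? And what does the whole change cost?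

Go to the transition state. How long are the forming bonds there? The optimised structure is endo and has lengths of 1.87 Å for C1-C4 and 2.38 Å for N8-N3 at the transition state. Compare the finished ring, with a C1-C4 distance of 1.55 Å at the product end of the path and an N8-N3 distance of 1.41 Å. How far has each bond come? For that count, the charges are IAO charges and the bond orders are of Wiberg's kind, in the IAO basis, at B3LYP-D3(BJ)/def2-SVP. C1-C4 has covered 58% of the way to its product bond order at the transition state, and N8-N3 has covered 28% of the way to its product bond order. Along the path C1-C4 changes before N8-N3. What moves at the saddle point? The calculation finds a single imaginary frequency of 404i cm-1, and of the stretching of the two forming bonds in the imaginary mode, C1-C4 makes up 83%. Is there an intermediate to look for? The path runs in one stage, and the saddle point is central.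

Which partner gives electrons? Partner A has given up 0.12 e of charge at the transition state, and partner B has taken up 0.12 e of charge at the transition state. And N8 itself? It starts with a charge of -0.35 e on N8 at the reactant end of the path, and then carries a charge of -0.24 e on N8 at the transition state.

Now the energies. For these, here the level is PBE0-D3(BJ)/def2-TZVP//B3LYP-D3(BJ)/def2-SVP in the gas phase, energies are told in electronic energy and a barrier is measured from the complex of the two partners, save where something else is named. How high is the climb? The calculation gives a barrier of 27.6 kcal/mol at PBE0-D3(BJ)/def2-TZVP//B3LYP-D3(BJ)/def2-SVP in the gas phase, in electronic energy, above the complex of the two partners. What does it cost to bend each partner into shape, and what comes back from their contact? The 17.3 kcal/mol of electronic energy to distort partner A, the 21.0 kcal/mol of electronic energy to distort partner B and the electronic interaction energy of -22.4 kcal/mol between them add up to the barrier of 15.9 kcal/mol in electronic energy above the separated molecules at B3LYP-D3(BJ)/def2-SVP in the gas phase. Where does the step end? The path closes with a reaction energy of -6.2 kcal/mol at PBE0-D3(BJ)/def2-TZVP//B3LYP-D3(BJ)/def2-SVP in the gas phase, in electronic energy, between the minima at the two ends of the path.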